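Which molecules stand on each side of the step `Clc1cccc([CH2:5][CH2:3][O:9][CH:6]=[O:7])c1>>[OH:7][CH:6]=[O:9].Clc1cccc([CH:5]=[CH2:3])c1`, and which bonds between its named atoms are new or gone? The step drawn here, read from left to right, is an ester pyrolysis (syn elimination of an acid from a carboxylic or carbonic ester). C5 is a benzylic carbon: it carries a phenyl ring with chlorine in the meta position, along with two hydrogens, one of them H5. Next to it stands C3, a methylene carbon bonded to O9. O9 is the alkoxy oxygen of a formate ester, bonded to C6, and C6 bears one hydrogen and the carbonyl oxygen O7. The reactant `[O:7]=[CH:6][O:9][CH2:3][CH2:5]c1cccc(Cl)c1` is thus an arylethyl formate. The product side holds two separate molecules, formic acid `[O:9]=[CH:6][OH:7]` and meta-chlorostyrene `[CH2:3]=[CH:5]c1cccc(Cl)c1`. H5 passes from C5 to O7: H5-O7 is the new bond, and H5-C5 is lost. C3-O9 breaks in the same step. C5-C3 rises to a double bond, which is the vinyl group of the styrene. O9-C6 rises to a double bond, and C6-O7 drops to a single bond. O7, the carbonyl oxygen of the ester, ends as the hydroxyl oxygen of formic acid, and O9 ends as its carbonyl oxygen. The geometries come from B3LYP-D3(BJ)/def2-SVP and stay the same at both levels; each reaction energy is taken between the separate, relaxed molecules of the two sides; the comparison is of electronic energies in the gas phase. The reaction energy of this step is 17.7 kcal/mol at B3LYP-D3(BJ)/def2-SVP, 13.0 kcal/mol at B3LYP-D3(BJ)/def2-TZVP: the reaction energy shifts by -4.7 kcal/mol. Over 220 counted steps of this class, the shift has a median of -5.3 kcal/mol, eight of ten from -6.3 kcal/mol to -4.7 kcal/mol; among those counted, this step lies at the upper end of that span. With a further step of this class in hand, its reaction energy at B3LYP-D3(BJ)/def2-SVP less 5.3 kcal/mol stands for the one at B3LYP-D3(BJ)/def2-TZVP, with a margin of 1.0 kcal/mol, that span's farthest reach from its median; the margin tells how well the one level can stand in for the other in this class, not how accurate either is. Worked on this step, 17.7 kcal/mol less 5.3 kcal/mol makes 12.4 kcal/mol; the calculation at B3LYP-D3(BJ)/def2-TZVP has 13.0 kcal/mol, a gap of 0.6 kcal/mol, inside the margin.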